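`Cl[C:5]1=[CH:8][CH:2]=[CH:9]C1.O=C/[CH:3]=[CH:7]/Cl`

Student: What does swapping the chloro group on C5 for a methyl group do to this cycloaddition?

Tutor: Start with the drawings. The diene is a five-membered ring, `Cl[C:5]1=[CH:8][CH:2]=[CH:9]C1` in the chloro member and `C[C:5]1=[CH:8][CH:2]=[CH:9]C1` in the methyl member, and both meet the same partner, `O=C/[CH:3]=[CH:7]/Cl`. On that partner, C3 carries the aldehyde group and C7 carries a chlorine. Two bonds form, C5-C7 and C9-C3. The varied group therefore sits directly on an atom that gains a bond, and that bond joins it to the chlorine-bearing C7.

From the structures alone, the forecaster reasoned that a methyl group would act as a plain electron donor and make the diene a better partner for an electron-poor alkene. It reasoned that a chlorine on C5 would withdraw inductively and do little for the diene as a donor. It expected the chlorines on C5 and C7 to repel each other, and it thought that this repulsion would add to the barrier of the chloro member. The forecaster concluded that the methyl member would have the lower barrier, and it guessed a size for the gap.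

From here on, unless something else is named, an energy here is an electronic energy at ωB97M-V/def2-TZVP on geometries from B3LYP-D3(BJ)/def2-SVP in the gas phase, and a barrier is counted from the separated molecules. The blind forecast that the methyl member would have the lower barrier holds: the barrier in electronic energy above the separated molecules at ωB97M-V/def2-TZVP//B3LYP-D3(BJ)/def2-SVP in the gas phase for the chloro member, 14.9 kcal/mol, is higher than that for the methyl member, 13.3 kcal/mol. On the size of the gap, the blind forecast of 1.5 kcal/mol for the gap by which the methyl member would lie below the other, both barriers taken in electronic energy above the separated molecules at ωB97M-V/def2-TZVP//B3LYP-D3(BJ)/def2-SVP in the gas phase, came out 0.1 kcal/mol too small, which counts as a hit. Set side by side in the calculation, the barrier in electronic energy above the separated molecules at ωB97M-V/def2-TZVP//B3LYP-D3(BJ)/def2-SVP in the gas phase of the methyl member lies 1.6 kcal/mol below that of the chloro member.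

Now the transition states, where the reacting atoms form a ring of six atoms on an exo path, with the aldehyde carbonyl s-cis to the C3-C7 double bond, in both members. The group sits on C5. The bond to ask about next is C5-C7. Here, by bond order is meant the Wiberg bond order in the IAO basis, at B3LYP-D3(BJ)/def2-SVP. The two members are about the same in the C5-C7 distance, the mean share of their change in bond order that the two forming bonds have made and the synchronicity, all at the transition state.

Then comes C9-C3, set against C5-C7 within each member. C5-C7 at the transition state of the chloro member, 2.12 Å, is shorter than C9-C3, 2.36 Å. C9-C3 at the transition state of the methyl member, 2.39 Å, is longer than C5-C7, 2.11 Å. As for the place of the saddle point on the path, the transition state is early in both members.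

The step ends in the bicyclic products `O=C[C@H]1[C@@H]2C=C[C@@](Cl)(C2)[C@@H]1Cl` and `C[C@]12C=C[C@H](C1)[C@H](C=O)[C@H]2Cl`. For these two end points, the reaction energy in electronic energy between the separate, relaxed molecules of the two sides at ωB97M-V/def2-TZVP//B3LYP-D3(BJ)/def2-SVP in the gas phase for the chloro member, -30.8 kcal/mol, and that for the methyl member, -31.1 kcal/mol, are about the same.

For a final look at the two barriers, the barrier in electronic energy above the separated molecules at B3LYP-D3(BJ)/def2-SVP in the gas phase for the methyl member, 6.8 kcal/mol, is lower than that for the chloro member, 8.4 kcal/mol.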